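Study notes on one step, worked from the drawing. Groups on the reacting atoms come first. In `C/[N+:1]([CH2-:2])=[CH:7]/[C:8](C)=O`, C7 bears one hydrogen and an acetyl group, attached through C8, and is doubly bonded to N1. N1 holds the formal positive charge and a methyl group. C2 is a methylene end with the formal negative charge, bonded to N1. In `COB(OC)[C:6]#[CH:5]`, C6 bears the dimethoxyboryl group, attached through boron, and C5 bears a hydrogen. C5 and C6 are joined by a triple bond.

The whole step as drawn: `C/[N+:1]([CH2-:2])=[CH:7]/[C:8](C)=O.COB(OC)[C:6]#[CH:5]>>COB(OC)[C:6]1=[CH:5][C@@H:7]([C:8](C)=O)[N:1](C)[CH2:2]1`. As drawn, from left to right, this step is a 1,3-dipolar cycloaddition of an azomethine ylide to an alkyne.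

Two bonds form, C7-C5 and C2-C6. C5 joins the carbon that bears the acetyl group, and C6, with the boron group on it, joins the methylene carbon. C5-C6 is drawn triple on the left and double on the right, and N1-C7 double on the left and single on the right. The drawn product holds a five-membered ring with the methyl-bearing nitrogen in it, and the acetyl group sits on a ring carbon drawn as a stereocentre.

Conventions for everything below: unless something else is named, an energy here is an electronic energy at B3LYP-D3(BJ)/def2-SVP in the gas phase and a barrier is counted from the complex of the two partners. Also, by bond order is meant the Wiberg bond order in the IAO basis.

The atoms to watch are C7 and C5 on one side, C2 and C6 on the other. At 3% of the stretch of the path in which the bonds change, the electronic energy at B3LYP-D3(BJ)/def2-SVP in the gas phase is 3.9 kcal/mol above the complex of the two partners, with C7-C5 at 2.67 Å (bond order 0.08), C2-C6 at 2.81 Å (0.06).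

Where does the transition state lie? The transition state is reached at 33% of the stretch of the path in which the bonds change. What do C7-C5 and C2-C6 look like at that place? At 33% of the stretch of the path in which the bonds change, the electronic energy at B3LYP-D3(BJ)/def2-SVP in the gas phase is 9.0 kcal/mol above the complex of the two partners, with C7-C5 at 2.18 Å (bond order 0.35), C2-C6 at 2.44 Å (0.25).

How high is the transition state? The climb comes out as a barrier of 9.0 kcal/mol above the complex of the two partners, in electronic energy at B3LYP-D3(BJ)/def2-SVP in the gas phase. Beside it stands a barrier of 9.9 kcal/mol above the complex of the two partners, in electronic energy at ωB97M-V/def2-TZVP//B3LYP-D3(BJ)/def2-SVP in the gas phase.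

How far have the forming bonds come at the transition state? At the transition state the two forming bonds stand, on average, at 29% of their change in bond order; under 40% counts as early and over 60% as late, so it is early; the per cent of the stretch measures something else, the place on the way. In the optimised transition state, the carbonyl of the acetyl group is s-cis to the reacting N1-C7 double bond. The path runs in one stage.

Now C7 and C5, C2 and C6 again: at 98% of the stretch of the path in which the bonds change, the electronic energy at B3LYP-D3(BJ)/def2-SVP in the gas phase is 34.5 kcal/mol below the complex of the two partners, with C7-C5 at 1.55 Å (bond order 0.95), C2-C6 at 1.54 Å (0.95).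

The point at 98% of that stretch is not the path's end: its energy stands 17.3 kcal/mol above the minimum at the product end of the path. The step comes with a -51.8 kcal/mol reaction energy between the minima at the two ends of the path, in electronic energy at B3LYP-D3(BJ)/def2-SVP in the gas phase.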